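Start with the two molecules as drawn. The diene `[CH2:9]=[CH:7][C:4](=[CH2:1])C#N` carries a cyano group on C4, one of its two inner carbons; C1 and C9 are unsubstituted methylene ends. The partner `[O:6]=[CH:2]c1cccs1` is an aldehyde whose carbonyl carbon C2 sits directly on a thiophene ring, next to the sulfur. To reach `N#C[C:4]1=[CH:7][CH2:9][O:6][C@H:2](c2cccs2)[CH2:1]1`, C1-C2 forms and C9-O6 forms. C1-C4 drops to a single bond, C7-C9 drops to a single bond and C2-O6 drops to a single bond, while C4-C7 rises to a double bond. The product is a six-membered ring holding one oxygen, with the thienyl group on C2 beside that oxygen and the cyano group still on C4. At the saddle point the reacting atoms form a ring of six, in the exo arrangement.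

How high is the climb to that saddle point? And from where is it counted, and with which method? A single number needs its conventions spelled out, and for what comes next the level is ωB97M-V/def2-TZVP//B3LYP-D3(BJ)/def2-SVP in the gas phase and the energies are given in electronic energy, unless something else is named; a barrier is counted from the separated molecules.

With that settled, the calculation gives a barrier of 28.6 kcal/mol in electronic energy above the separated molecules at ωB97M-V/def2-TZVP//B3LYP-D3(BJ)/def2-SVP in the gas phase.

What happens when the starting point is moved? The same saddle point then shows a barrier of 32.4 kcal/mol in electronic energy above the complex of the two partners at ωB97M-V/def2-TZVP//B3LYP-D3(BJ)/def2-SVP in the gas phase. How far apart do the two starting points lie? In the calculation, counted from the complex of the two partners the barrier in electronic energy at B3LYP-D3(BJ)/def2-SVP in the gas phase is 5.2 kcal/mol higher than counted from the separated molecules. Keep basis-set superposition in mind: with a double-zeta basis, partners that sit close use each other's basis functions, so the complex and the saddle point both come out a few kcal/mol too low relative to the separated molecules.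

What do other methods make of the same geometries? Side by side, on the geometries optimised at B3LYP-D3(BJ)/def2-SVP, the saddle point's and those of the minima on both sides, the barrier in electronic energy above the separated molecules in the gas phase comes to 22.5 kcal/mol at B3LYP-D3(BJ)/def2-SVP, 30.3 kcal/mol at B3LYP/6-31G(d), 26.3 kcal/mol at B3LYP-D3(BJ)/def2-TZVP, 27.9 kcal/mol at M06-2X/def2-TZVP and 28.6 kcal/mol at ωB97M-V/def2-TZVP. Each can also be read as a step away from the geometry's own method. For one of them, going from B3LYP-D3(BJ)/def2-SVP to B3LYP/6-31G(d)//B3LYP-D3(BJ)/def2-SVP, in electronic energy in the gas phase, raises the barrier, counted from the separated molecules, by 7.8 kcal/mol. For the next, going from B3LYP-D3(BJ)/def2-SVP to B3LYP-D3(BJ)/def2-TZVP//B3LYP-D3(BJ)/def2-SVP, in electronic energy in the gas phase, raises the barrier, counted from the separated molecules, by 3.8 kcal/mol. And for a third, going from B3LYP-D3(BJ)/def2-SVP to M06-2X/def2-TZVP//B3LYP-D3(BJ)/def2-SVP, in electronic energy in the gas phase, raises the barrier, counted from the separated molecules, by 5.4 kcal/mol.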